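`O=[N+]([O-])c1cccc([C@@H:4]([C:3]#[CH:6])[O:9][CH:1]=[CH2:2])c1`

How far along its path does the saddle point of this rearrangement lie, and does this step stand with the others of its class?

Start with the bonds that have to be made and broken: C2-C6 forms and O9-C4 breaks, as the reaction drawn here lets you read off, `O=[N+]([O-])c1cccc([C@@H:4]([C:3]#[CH:6])[O:9][CH:1]=[CH2:2])c1>>O=[N+]([O-])c1cccc([CH:4]=[C:3]=[CH:6][CH2:2][CH:1]=[O:9])c1`.

As drawn, from left to right, this step is a propargyl Claisen-type [3,3]-sigmatropic rearrangement to an allene.

Let us go through the reactant atom by atom. C4 is the stereocentre, and it carries four different things: one hydrogen, the aromatic ring, the oxygen O9 and the alkyne carbon C3. The ring bears a nitro group, meta to the ring carbon that holds C4. Neither the ring nor the nitro group has a bond among those that change, yet the ring sits directly on a reacting atom. C3 is the inner carbon of the ethynyl group and has no hydrogen of its own; C6 is its outer carbon and has one hydrogen. On the other side of C4, O9 carries a vinyl group: C1 bears one hydrogen, and C2 is a methylene end.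

Now read the reacting atoms as a chain: C2, C1, O9, C4, C3, C6. The two ends of that chain, C2 and C6, are the atoms that become joined, and the link in the middle of it, O9-C4, is the one that is lost. At the saddle point these reacting atoms form a ring of six atoms.

Four further bonds change their order. C1-O9 rises to a double bond, and C2-C1 drops to a single bond, which turns the vinyl group into an aldehyde with C1 as its carbonyl carbon. C4-C3 rises to a double bond, and C3-C6 goes from a triple bond to a double bond. That leaves C3 as the central carbon of the allene, with C4 and C6 at its two ends.

Look at what each end of the product now bears, `[O:9]=[CH:1][CH2:2][CH:6]=[C:3]=[CH:4]c1cccc([N+](=O)[O-])c1`. C4 keeps its hydrogen and the aromatic ring, and C6 keeps its hydrogen and has gained the methylene carbon C2, which links the allene to the aldehyde.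

A path was followed from the saddle point down to both of these structures.

How far a bond has come means the share that it has made of its change in Wiberg bond order between the path's two ends; energies are electronic, at B3LYP-D3(BJ)/def2-SVP, in the gas phase, counted from the minimum at the reactant end of the path. 23.1 kcal/mol is the barrier, -29.2 kcal/mol the reaction energy. The saddle point in numbers: C2-C6 2.42 Å (bond order 0.23) and O9-C4 1.88 Å (bond order 0.45). There the two forming and breaking bonds have come 37% of their way on the mean; in its class, 120 steps computed alike, the median is 38% and eight of ten lie between 32% and 41%: this step lies inside that span. These steps split at their median reaction energy, -24.9 kcal/mol: the more downhill half has its saddle points at a median of 37%, the other half at 40%: in this class the bonds have come less far at the saddle points of the more downhill steps; this step is of the more downhill half. Its class beside two others computed alike, in the order of their median reaction energies; each gives that median and the median of how far the bonds have come at the saddle points: 158 steps of the kind a 1,3-dipolar cycloaddition of an azimine to an alkyne: -51.5 kcal/mol, 30%; this step's own class, 120 steps: -24.9 kcal/mol, 38%; 210 steps of the kind a Diels-Alder reaction of an azine with an alkene: -7.0 kcal/mol, 42%. Within 6 points of the median of this step's class: there lie eight of ten or more of its steps, and so much a next step of the class has to allow for; less far the more downhill that next step is. At the more reliable ωB97M-V/def2-TZVP the median reaction energy for the Diels-Alder reaction of an azine with an alkene would be about -13 kcal/mol in place of -7.0 kcal/mol.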